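Let us begin with what stands on the board: `CS(=O)(=O)/[CH:5]=[CH:2]/[CH:1]=[CH2:7]` and `C[C:9]#[C:3]C#N`. In the first molecule the methylsulfonyl group sits on C5, at one end of the chain C5, C2, C1, C7. The other end, C7, is a bare methylene end. In the second molecule a triple bond joins C9 and C3. C9 carries the methyl group and C3 carries the cyano group. Each end of the chain has to bond to one alkyne carbon, and a ring of six carbons closes.

We have two ways of pairing the ends. On the ortho path C7-C9 forms and C5-C3 forms, giving `C[C:9]1=[C:3](C#N)[C@H:5](S(C)(=O)=O)[CH:2]=[CH:1][CH2:7]1`, with the sulfonyl and cyano groups on neighbouring ring carbons. On the meta path C7-C3 forms and C5-C9 forms, giving `C[C:9]1=[C:3](C#N)[CH2:7][CH:1]=[CH:2][C@@H:5]1S(C)(=O)=O`, with the sulfonyl and methyl groups as neighbours. The two products have the same drawn changes in the chain: C1-C2 rises to a double bond, while C7-C1 and C2-C5 each drop to a single bond. Both rings keep a double bond between C9 and C3.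

What would one expect from these structures alone? The forecaster reasoned that the sulfonyl group would drain electron density from C5 and leave the largest frontier coefficient on C7. It reasoned that C9 would hold the larger coefficient on the alkyne. The forecaster expected that C7 would pair with C9, and that the ortho path would have the lower barrier. The forecaster reasoned that on the meta path the methyl group would come close to the sulfonyl group. The forecaster judged that the gap would be small because both partners were electron-poor.

For the numbers, unless the sentence names something else, read every energy as electronic energy at ωB97M-V/def2-TZVP on geometries from B3LYP-D3(BJ)/def2-SVP in the gas phase and every barrier as measured from the separated molecules. The blind forecast that the ortho path would have the lower barrier does not hold: the barrier in electronic energy above the separated molecules at ωB97M-V/def2-TZVP//B3LYP-D3(BJ)/def2-SVP in the gas phase on the ortho path, 27.0 kcal/mol, is higher than that on the meta path, 22.4 kcal/mol. On the size of the separation, the blind forecast of 1.5 kcal/mol for the gap by which the ortho path would lie below the other, both barriers taken in electronic energy above the separated molecules at ωB97M-V/def2-TZVP//B3LYP-D3(BJ)/def2-SVP in the gas phase, came out 6.1 kcal/mol too large. The meta path is favoured over the ortho path, of the paths computed. In the calculation, the barrier in electronic energy above the separated molecules at ωB97M-V/def2-TZVP//B3LYP-D3(BJ)/def2-SVP in the gas phase of the meta path lies 4.6 kcal/mol below that of the ortho path.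

Now we look at the two saddle points, where the reacting atoms form a ring of six atoms on each path. By bond order is meant the Wiberg bond order in the IAO basis, by charge the IAO charge, at B3LYP-D3(BJ)/def2-SVP. We can place both on the reaction coordinate straight away: the transition state is early in both paths. The two paths are about the same in the mean share of their change in bond order that the two forming bonds have made and the charge on C5, all at the transition state.

We spend our time, then, on what differs. How does the bond making divide on each path? At the ortho transition state, C7-C9 is further along than C5-C3. Turning to the other path, at the meta transition state, C5-C9 and C7-C3 are about equally far along. Put as a single figure for each saddle point, the synchronicity at the meta transition state, 1.00, is larger than that at the ortho transition state, 0.66.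

Where does the charge sit on the ring-forming carbons? The ortho saddle point has C7 with a charge of -0.24 e at the ortho transition state, C9 with a charge of 0.04 e and C3 with a charge of -0.11 e. The meta saddle point has C7 with a charge of -0.22 e at the meta transition state, C3 with a charge of -0.12 e and C9 with a charge of 0.06 e.

What about the two products, set against the starting molecules? The reaction energy in electronic energy between the separate, relaxed molecules of the two sides at ωB97M-V/def2-TZVP//B3LYP-D3(BJ)/def2-SVP in the gas phase on the ortho path, -65.3 kcal/mol, and that on the meta path, -65.0 kcal/mol, are about the same.

We finish by going back to the method that gave us the geometries, where the barrier in electronic energy above the separated molecules at B3LYP-D3(BJ)/def2-SVP in the gas phase on the ortho path, 19.0 kcal/mol, is higher than that on the meta path, 14.5 kcal/mol.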